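`C[c:6]1[n:7][n:1][cH:11][n:8][n:3]1.COC(=O)[C:2](NC(C)=O)=[CH2:4]>>COC(=O)[C@@:2]1(NC(C)=O)[C@@:6]2(C)[N:7]=[N:1][C@H:11]([N:8]=[N:3]2)[CH2:4]1`

`C[c:6]1[n:7][n:1][cH:11][n:8][n:3]1.CC[C:2](C(=O)OC)=[CH2:4]>>CC[C@@:2]1(C(=O)OC)[C@@:6]2(C)[N:7]=[N:1][C@H:11]([N:8]=[N:3]2)[CH2:4]1`

The two reactions shown share their class: either one, taken from left to right as drawn, is a Diels-Alder reaction of an azine with an alkene or allene.

One thing separates the two drawings: the acetamido member carries an acetamido group on C2, and the ethyl member carries an ethyl group there. Each left-hand side holds two molecules, the azine and an alkene. The azine is the same in both reactions, a six-membered ring with four nitrogens and two carbons. Its carbons are C6, which bears a methyl group, and C11, which bears a hydrogen. In the alkene, C2 holds an ester group and the varied group, and C4 is a methylene end.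

Each right-hand side holds one bicyclic molecule with three bridges of two atoms each. They span C6 and C11 and run through N7-N1, N3-N8 and C2-C4. For both members, C6-C2 and C11-C4 form. C2-C4 drops to a single bond. C6-N3, C6-N7, N8-C11 and N1-C11 are single bonds in the product, and N3-N8 and N7-N1 are double bonds. No pair of atoms bonded on the left-hand side comes apart.

The varied group stands directly on C2, an atom whose bonds change, on both sides of both reactions. On the left, C2 is an alkene carbon. On the right, C2 is a ring carbon bonded to C4, C6, the ester group and the varied group. The acetamido group is attached through its nitrogen, the ethyl group through its methylene carbon.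

A reaction energy is, for both members, the difference between the separate, relaxed molecules of the two sides, left-hand side subtracted from right-hand side; lower means further towards the negative; at 1.0 kcal/mol or less apart, two reaction energies are too close to call; reactants and products keep the structures optimised at B3LYP-D3(BJ)/def2-SVP, at whichever level their energy is computed; only the level changes; the reaction energies stay electronic and in the gas phase.

The acetamido member has a reaction energy of -13.2 kcal/mol at B3LYP-D3(BJ)/def2-SVP, the ethyl member one of -18.6 kcal/mol, so that the ethyl member lies 5.4 kcal/mol lower.

The acetamido member's reaction energy at B3LYP-D3(BJ)/def2-TZVP amounts to -6.8 kcal/mol, the ethyl member's to -12.1 kcal/mol, so that the ethyl member lies 5.3 kcal/mol lower.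

On paper, the ethyl member's reaction forwards and the acetamido member's backwards add up to an exchange, whose energy is the ethyl member's reaction energy less the acetamido member's.

As the level changes, the acetamido member's reaction energy shifts by +6.4 kcal/mol, the ethyl member's by +6.5 kcal/mol; the difference was -5.4 kcal/mol and becomes -5.3 kcal/mol: a change of 0.1 kcal/mol.

The count for this class covers 319 pairs built from 277 reactions: signs aside, the median is 5.9 kcal/mol for a reaction energy's shift and 0.6 kcal/mol for a difference's change, and 1.2 kcal/mol bounds the change in eight pairs out of ten; a lower member is named at B3LYP-D3(BJ)/def2-SVP in 233 pairs; at B3LYP-D3(BJ)/def2-TZVP that member stays lower in 206, gives way in none, and the call is too close in 27; this pair was itself counted for the class.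

For a pair of the class that was not counted, take the difference as it stands at B3LYP-D3(BJ)/def2-SVP and use that value at B3LYP-D3(BJ)/def2-TZVP: eight pairs out of ten stay within 1.2 kcal/mol; the lower member stays the lower in 206 of 233 pairs that can be ranked; for a single reaction energy the median shift is 5.9 kcal/mol: at least twice a difference's 0.6 kcal/mol; agreement between the two settings is counted; the accuracy of either level is a separate matter.

Held against that rule, this pair's difference changes by 0.1 kcal/mol, within the rule's 1.2 kcal/mol; the ethyl member stays the lower member, at B3LYP-D3(BJ)/def2-SVP and at B3LYP-D3(BJ)/def2-TZVP.

How often such an estimate holds was counted on some computed cases of the class; for further cases it may hold less often.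

For steps of this kind the more reliable ωB97M-V/def2-TZVP puts the reaction energy about 10 kcal/mol lower than B3LYP-D3(BJ)/def2-TZVP does.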